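Exam question: in the step `C1Cc2cc(O)ccc2[C@]1(Cc1c[c:6]c(OC[CH:3]=[CH2:9])c(c1)F)C#N>>C(c1c[c:6]2[C@H:3](COc2c(F)c1)[CH2:9])[C@]1(C#N)c2c(CC1)cc(cc2)O`, which bonds change, how long are they at the saddle point, and how high does the barrier lie?

C6 is a carbon of the fluorinated benzene ring; it bears no hydrogen and carries the unpaired electron. Its neighbour in the ring bears the ether oxygen, and the next ring carbon beyond that one bears the fluorine. The oxygen holds an allyl group: a methylene group, then C3 with one hydrogen, then the terminal C9 with two hydrogens. The cyano group and the hydroxyl group lie in the other ring system, which is joined to the fluorinated ring through a second methylene group. C6 and C3 are linked through the oxygen-bearing ring carbon, the oxygen and the first methylene group, so a bond between them closes a ring.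

In kind, the step is an attack of an aryl radical on an allyl group that makes a five-membered ring.

C3-C6 forms, and C9-C3 drops to a single bond. As drawn, the unpaired electron then stands on C9, outside the new ring.

How far apart are C3 and C6 in the transition state, and how long is C9-C3 there? The transition state has C3-C6 at 2.30 Å at the saddle point, with C9-C3 at 1.34 Å at the saddle point. The double bond of the allyl group shows C9-C3 of length 1.32 Å at the reactant end of the path. The new ring bond and the former double bond appear with a C3-C6 separation of 1.52 Å at the product end of the path and C9-C3 measuring 1.48 Å at the product end of the path.

Now the energies. For these, gas-phase free energy (298 K and 1 atm, low modes treated after Grimme) is meant, measured from the minimum on the reactant side. The source of the structures and energies is the neural network potential OrbMol v2.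

How high is the climb to the transition state? The calculation shows a barrier of 3.2 kcal/mol. And where does the step come out? The closure comes with a reaction energy of -32.9 kcal/mol, from start to end of the path. The path was followed from one starting conformer. The potential approximates ωB97M-V in def2-TZVPD.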